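The groups next to the metal open this account of one step, shown here: `[Rh+2:1]<-1<-2<-3<-4(<-[n:6]5c(cccc5-c5[cH:3]cccc5C)NCc5cc(-c6ccccc6)[nH]n5)(<-[cH-]5[cH]1[cH]2[cH]3[cH]45)[O:4]C(=[O:2])C(C)(C)C>>[Rh+2:1]1<-2<-3<-4<-5(<-[O:4]=C([OH:2])C(C)(C)C)(<-[cH]6[cH-]5[cH]2[cH]3[cH]46)<-[n:6]2c(NCc3cc([nH]n3)-c3ccccc3)cccc2-c2c(C)ccc[c:3]12`. The ligands on Rh1 at the start include cyclopentadienyl and pivalate, and the pyridine nitrogen N6 also sits on Rh1. The pivalate reaches Rh1 through O4, with O2 as its free oxygen, and the aryl ring carrying C3 stands on the pyridine carbon next to N6. The carbon on the other side of N6 carries an amino arm ending in a phenyl-substituted pyrazole. An arrow marks a ligand atom that lends electrons to the metal, and neighbouring carbons with arrows are held side-on as one unit. At the start C3 is within reach of Rh1, a contact that is not drawn. The step is a carbon-hydrogen cleavage at rhodium in which a bound carboxylate takes the hydrogen. As drawn, Rh1-C3 and H3-O2 form, and C3-H3 breaks. OrbMol v2 (a neural network potential) provided the geometries and energies. The whole is a cation with one charge, computed without a counterion. This is one step of the cycle, from a complex taken as already formed.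

A blind forecast, given the drawing, the type of step and a note on the start but no number, took the metal for a fairly electrophilic cationic centre, less crowded under its unsubstituted ring than under a permethylated one. It read N6 as the anchor of the aryl ring and O2 as a free internal base, with the pivalate held through O4. With C3 already touching the metal, it judged that much of the cost of bringing the carbon-hydrogen bond to rhodium was already paid, leaving mainly the stretching of C3-H3 as O2 swung in. The ortho methyl group opposed the flattening of the biaryl, and the amino side arm crowded the metal and perhaps held the start by hydrogen bonding to the pivalate, which pushed the forecast up a little, while the strong base and the acidified H3 pulled it back. For the energy change it weighed the strong rhodium-aryl bond and the acid still held through O4 against the lost carboxylate hold and the ring strain, and it called the step mildly downhill. It pictured a concerted, fairly central saddle point, with the bond from rhodium to C3 nearly formed and the proton roughly shared between C3 and O2.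

OrbMol v2 aims to copy ωB97M-V/def2-TZVPD, and a small network trained at this level on like steps corrected the electronic energies. The electronic energies contain no zero-point energy, and a hydrogen moves in this step. The barrier is counted from the form with one free carboxylate arm, not from the chelate. Counting starts at the first minimum, with gas-phase electronic energy. The step passes over a 6.9 kcal/mol barrier. The path was followed from a single initial conformer. The guess for the barrier, 13.0 kcal/mol, lay 6.1 kcal/mol too high. The end lies 10.2 kcal/mol below the start. The product then faces a return barrier of 17.1 kcal/mol. The guess for the end minus the start, -4.0 kcal/mol, came out 6.2 kcal/mol too high.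

The geometry of the path comes next. At the saddle point H3-O2 is 1.35 Å, at the end 0.98 Å. At the saddle point the angle C3-H3-O2 comes to 169°. Rh1-O4 is 2.03 Å at the start, 2.07 Å at the transition state and 2.14 Å at the end. Rh1-N6 comes to 2.08 Å at the transition state, against 2.08 Å at the start and 2.07 Å at the end. At the saddle point the angle N6-Rh1-C3 is 77°, at the end 78°. The angle O4-Rh1-C3 measures 100° in the transition structure. Rh1-C3 is 2.48 Å at the start, 2.18 Å in the transition state and 2.01 Å at the end. The guess for Rh1-C3 at the transition state, 2.21 Å, proved 0.03 Å too long. At the start C3-H3 is 1.09 Å, at the transition state 1.31 Å. For C3-H3 at the saddle point the forecast stood at 1.37 Å, 0.06 Å too long.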